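`C[N+:2]([B-:6](F)(F)[CH2:3][C:4](c1cccc(F)c1)=[CH2:9])=[CH2:5]`

A: On N2 of `C[N+:2]([B-:6](F)(F)[CH2:3][C:4](c1cccc(F)c1)=[CH2:9])=[CH2:5]` sit a methyl group and C5, a methylene end joined to N2 by a double bond. N2 is also bonded to B6, which bears two fluorines and the methylene carbon C3. C3 is bonded to C4, the middle atom of an allyl unit. C4 carries a phenyl ring with a fluorine in the meta position, and it is joined by a double bond to another methylene end, C9.

B: Where do the formal charges stand?

A: Plus on N2, minus on B6. The reaction as drawn is `C[N+:2]([B-:6](F)(F)[CH2:3][C:4](c1cccc(F)c1)=[CH2:9])=[CH2:5]>>C[N:2]([B:6](F)F)[CH2:5][CH2:9][C:4](c1cccc(F)c1)=[CH2:3]`, and its product side shows neither charge.

B: Which bonds change in that drawing?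

A: C9-C5 forms and C3-B6 breaks. C4-C3 rises to a double bond, while C9-C4 drops to a single bond and N2-C5 drops to a single bond.

B: What does that leave in the product?

A: In `[CH2:3]=[C:4]([CH2:9][CH2:5][N:2](C)[B:6](F)F)c1cccc(F)c1`, C5 is bonded to N2 and C9, and C3 is now the methylene end on C4. B6 keeps its two fluorines and its bond to N2.

B: So the allyl unit moves from boron to C5. Which atoms take part?

A: C9, C4, C3, B6, N2 and C5, a ring of six atoms at the transition state.

B: Where is the fork, then? Both paths share the reactant, the product and the drawn bonds.

A: The paths differ by name: the allyl shift over the chair and the allyl shift over the boat. At the one saddle point the six atoms lie roughly as in the chair form of cyclohexane, at the other roughly as in the boat form.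

B: That leaves three open questions. How far have the forming and breaking bonds come at each transition state? How high is each barrier? What sets the two transition states apart?

A: For the measure of bond change, the bond orders are of Wiberg's kind, in the IAO basis and the charges are IAO charges, at B3LYP-D3(BJ)/def2-SVP. In the calculation, on average the two forming and breaking bonds stand at 31% of their change in bond order at the transition state of the allyl shift over the chair path.

B: And over the boat?

A: There, on average the two forming and breaking bonds stand at 40% of their change in bond order at the transition state of the allyl shift over the boat path.

B: Now the heights.

A: For these, energies are given in electronic energy at ωB97M-V/def2-TZVP//B3LYP-D3(BJ)/def2-SVP in the gas phase and a barrier is counted from the reactant at its lowest located minimum, unless something else is named. Between the two saddle points, going from the allyl shift over the boat path to the allyl shift over the chair path lowers the barrier in electronic energy above the reactant at its lowest located minimum at ωB97M-V/def2-TZVP//B3LYP-D3(BJ)/def2-SVP in the gas phase by 8.8 kcal/mol, from 17.1 kcal/mol to 8.3 kcal/mol. The allyl shift over the chair path is favoured over the allyl shift over the boat path, of the paths computed.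

B: What about the far end of each path?

A: For the product, the reaction energy in electronic energy between the reactant and the product, each at its lowest located minimum at ωB97M-V/def2-TZVP//B3LYP-D3(BJ)/def2-SVP in the gas phase on the allyl shift over the boat path, -24.2 kcal/mol, and that on the allyl shift over the chair path, -24.2 kcal/mol, are about the same.

B: Then the transition states. Where does each one stand along its path?

A: Computed, the transition state of the allyl shift over the chair path is early, and the transition state of the allyl shift over the boat path is central.

B: Which of the two bonds has come further over the chair?

A: In that structure, C9-C5 is further along than C3-B6 at the transition state of the allyl shift over the chair path.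

B: How evenly do the two bonds change on each path?

A: On that question, the synchronicity at the transition state of the allyl shift over the chair path, 0.70, is smaller than that at the transition state of the allyl shift over the boat path, 0.84.

B: What do the charges at the saddle points show?

A: The optimised structures carry -0.31 e on C9 at the transition state of the allyl shift over the chair path and -0.33 e on C9 at the transition state of the allyl shift over the boat path. Elsewhere in the ring, the two paths are about the same in the charge on C3, the charge on B6 and the charge on C5, all at the transition state.

B: And the barriers from the method used for the geometries?

A: With that method, the barrier in electronic energy above the reactant at its lowest located minimum at B3LYP-D3(BJ)/def2-SVP in the gas phase on the allyl shift over the chair path, 4.1 kcal/mol, is lower than that on the allyl shift over the boat path, 12.6 kcal/mol.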